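The ring in which the bonds change is that of the saddle point: in `COC(=O)[N-:3]/[N+:7](C)=[N:2]/C.C1CC1[C:4]#[CH:5]>>COC(=O)[N:3]1[N:7](C)[N:2](C)[C:4](C2CC2)=[CH:5]1`, the reacting atoms N3, N7, N2, C4 and C5 form a ring of five atoms there. The step drawn here, read from left to right, is a 1,3-dipolar cycloaddition of an azimine to an alkyne. On the left, N7 bears a methyl group and formally carries the positive charge. It is joined to N2, which bears the other methyl group, and to N3, which bears the methoxycarbonyl group and formally carries the negative charge. In the alkyne, C4 bears the cyclopropyl group and C5 carries a hydrogen. As drawn, two bonds form, N2-C4 and N3-C5. N2-N7 drops to a single bond, and C4-C5 drops to a double bond.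

This saddle point and the minima on both sides were optimised at B3LYP-D3(BJ)/def2-SVP in gas phase. Every other level discussed here is a single point on those geometries. How far does the barrier of this one saddle point differ from level to level, and in which direction? How high is it at each level? What reaction energy goes with each? Energies are given in electronic energy at B3LYP-D3(BJ)/def2-SVP in the gas phase, unless something else is named, and a barrier is counted from the separated molecules.

The shifts come first, level by level. Going from B3LYP-D3(BJ)/def2-SVP to B3LYP/6-31G(d)//B3LYP-D3(BJ)/def2-SVP, in electronic energy in the gas phase, raises the barrier, counted from the separated molecules, by 8.6 kcal/mol. The next three levels carry one functional on one basis set after another. With the first of these basis sets, going from B3LYP-D3(BJ)/def2-SVP to M06-2X/6-31G(d)//B3LYP-D3(BJ)/def2-SVP, in electronic energy in the gas phase, raises the barrier, counted from the separated molecules, by 1.7 kcal/mol. With the second, going from B3LYP-D3(BJ)/def2-SVP to M06-2X/6-311+G(d,p)//B3LYP-D3(BJ)/def2-SVP, in electronic energy in the gas phase, raises the barrier, counted from the separated molecules, by 3.9 kcal/mol. With the third, going from B3LYP-D3(BJ)/def2-SVP to M06-2X/def2-TZVP//B3LYP-D3(BJ)/def2-SVP, in electronic energy in the gas phase, raises the barrier, counted from the separated molecules, by 6.1 kcal/mol. One level remains, and for it, going from B3LYP-D3(BJ)/def2-SVP to ωB97X-D/6-311+G(d,p)//B3LYP-D3(BJ)/def2-SVP, in electronic energy in the gas phase, raises the barrier, counted from the separated molecules, by 5.7 kcal/mol.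

Now the barriers themselves, in the same order of levels. The reference for every shift is a 7.7 kcal/mol barrier in electronic energy above the separated molecules at B3LYP-D3(BJ)/def2-SVP in the gas phase. The single point taken up first carries a 16.2 kcal/mol barrier in electronic energy above the separated molecules at B3LYP/6-31G(d)//B3LYP-D3(BJ)/def2-SVP in the gas phase. The series of three basis sets opens with a 9.3 kcal/mol barrier in electronic energy above the separated molecules at M06-2X/6-31G(d)//B3LYP-D3(BJ)/def2-SVP in the gas phase. Its middle member carries an 11.6 kcal/mol barrier in electronic energy above the separated molecules at M06-2X/6-311+G(d,p)//B3LYP-D3(BJ)/def2-SVP in the gas phase. Its closing member carries a 13.8 kcal/mol barrier in electronic energy above the separated molecules at M06-2X/def2-TZVP//B3LYP-D3(BJ)/def2-SVP in the gas phase. The remaining level carries a 13.4 kcal/mol barrier in electronic energy above the separated molecules at ωB97X-D/6-311+G(d,p)//B3LYP-D3(BJ)/def2-SVP in the gas phase.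

What of the two ends of the step, taken as separate molecules? The same order of levels serves here too. It opens with the geometry's own level and a -64.7 kcal/mol reaction energy in electronic energy between the separate, relaxed molecules of the two sides at B3LYP-D3(BJ)/def2-SVP in the gas phase. Next comes a -55.1 kcal/mol reaction energy in electronic energy between the separate, relaxed molecules of the two sides at B3LYP/6-31G(d)//B3LYP-D3(BJ)/def2-SVP in the gas phase. The series of three basis sets then brings a -68.2 kcal/mol reaction energy in electronic energy between the separate, relaxed molecules of the two sides at M06-2X/6-31G(d)//B3LYP-D3(BJ)/def2-SVP in the gas phase. Its middle member carries a -63.5 kcal/mol reaction energy in electronic energy between the separate, relaxed molecules of the two sides at M06-2X/6-311+G(d,p)//B3LYP-D3(BJ)/def2-SVP in the gas phase. Its closing member carries a -61.5 kcal/mol reaction energy in electronic energy between the separate, relaxed molecules of the two sides at M06-2X/def2-TZVP//B3LYP-D3(BJ)/def2-SVP in the gas phase. The remaining level closes the series with a -64.0 kcal/mol reaction energy in electronic energy between the separate, relaxed molecules of the two sides at ωB97X-D/6-311+G(d,p)//B3LYP-D3(BJ)/def2-SVP in the gas phase.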